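Read as drawn, the step is `C[n:2]1[n:4][c:5](-c2ccccc2F)[o:9][c:8]1=O>>C[N-:2][N+:4]#[C:5]c1ccccc1F.O=[C:8]=[O:9]`.

As drawn, from left to right, this step is a loss of carbon dioxide from a 1,3,4-oxadiazol-2(3H)-one to a nitrile imine.

What sits at the reacting atoms? N2 carries a methyl group. C5 carries an ortho-fluorophenyl group, attached through the ring carbon next to the one that bears fluorine. C8 carries a carbonyl oxygen outside the ring.

How are these atoms linked? They form a five-membered ring that runs N2, N4, C5, O9, C8 and closes back onto N2. C5 is joined to N4 by a double bond and to O9 by a single bond.

Which bonds change? Two bonds break: C5-O9 and N2-C8. C8-O9 rises to a double bond.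

What do the two products look like? C8, O9 and the carbonyl oxygen make up carbon dioxide, `O=C=O`. The other product is the open-chain nitrile imine `C[N-:2][N+:4]#[C:5]c1ccccc1F`. In it, N2 bears a negative formal charge and N4 a positive one, and a triple bond joins N4 to C5.

A solvent model enters by single points alone, on the geometries optimised in the gas phase; every barrier is taken from the reactant at its lowest located minimum; all barriers rest on electronic energies from B3LYP-D3(BJ)/def2-SVP.

This step's barrier stands at 50.4 kcal/mol in a conductor-like polarizable continuum model of acetonitrile and at 51.3 kcal/mol in the SMD (solvation model based on density) continuum model of acetonitrile: the change of model shifts the barrier by +0.9 kcal/mol.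

Taking the 111 counted steps of the class together, the median of the shifts is +0.5 kcal/mol, and +0.2 kcal/mol to +0.8 kcal/mol is the span of eight in ten; this step belongs to those counted and lies above that span.

Where a further step of this class comes in, add 0.5 kcal/mol to its barrier in the conductor-like model of acetonitrile to estimate the one in the SMD model of acetonitrile, plus or minus 0.3 kcal/mol, the farthest that the span runs from its median; the margin is as wide as the shift scatters in the class and says nothing of a model's accuracy; more than half of the median shift is margin here (0.3 kcal/mol of 0.5 kcal/mol): the direction carries to a further step, the size much less so.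

Taking this step as the case, 50.4 kcal/mol plus 0.5 kcal/mol is 50.9 kcal/mol, and the calculation in the SMD model of acetonitrile has 51.3 kcal/mol; the two lie 0.4 kcal/mol apart, outside the margin; without the 0.5 kcal/mol of the rule the gap is 0.9 kcal/mol.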